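The question is which bonds change in `N#Cc1cccc([C:9]2=[CH:5][C@H:3]3CC[C@@H:7]2[C:4]3=[O:2])c1>>N#Cc1cccc([C:9]2=[CH:7]CC[CH:3]=[CH:5]2)c1.[C-:4]#[O+:2]` and how high the barrier of this step is.

C3-C4 and C7-C4 break, and both of these bonds end at C4. No bond forms between atoms that are apart in the reactant. C3-C5 rises to a double bond, C9-C7 rises to a double bond, and C5-C9 drops to a single bond. C4-O2, a double bond in the ketone, is drawn as a triple bond in carbon monoxide.

The reactant `N#Cc1cccc([C:9]2=[CH:5][C@H:3]3CC[C@@H:7]2[C:4]3=[O:2])c1` is a bridged bicyclic ketone with C3 and C7 as its bridgeheads. Three bridges run between them. One bridge is C4 alone, the carbonyl carbon, bearing O2. A second bridge is C5 and C9, joined by a double bond. The third bridge is two methylene carbons, and these take no part in any bond change. C9 carries an aryl group with a cyano group meta to the point of attachment, and no bond of that aryl ring or of the cyano group changes.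

Reading on from these bonds, C4 leaves with O2 as a molecule of its own, `[C-]#[O+]`. What stays behind is a ring of six carbons: C3, C5, C9, C7 and the two methylene carbons. That ring exists in the reactant already, so no ring has to be closed. In the product `N#Cc1cccc([C:9]2=[CH:7]CC[CH:3]=[CH:5]2)c1` the double bonds lie at C3-C5 and C9-C7, and the single bond C5-C9 links them, so the ring is a conjugated cyclohexadiene with the two methylene carbons as its saturated part. C9 is an inner carbon of the diene and still carries the aryl group, while C3 and C7, the former bridgeheads, are its outer carbons.

No structure was relaxed in a solvent: each number there rests on single points at the gas-phase geometries and is set against the gas phase; energies are electronic, at B3LYP-D3(BJ)/def2-SVP, the barrier counted from the minimum at the reactant end of the path; 0.5 kcal/mol or less counts as about the same. For the step as drawn, the calculation finds a barrier of 34.3 kcal/mol in the gas phase. In acetonitrile the conductor-like model raises the barrier by 2.0 kcal/mol and SMD raises it by 3.0 kcal/mol. In toluene the conductor-like model raises the barrier by 1.1 kcal/mol and SMD raises it by 2.1 kcal/mol. Of the two solvents in the conductor-like model, acetonitrile gives the higher barrier, by 0.9 kcal/mol. By charge is meant the IAO charge. The labelled atoms are C3, C5, C9 and C7 of the ring and C4 and O2 of the carbonyl group; at them C3-C4 and C7-C4 break, C3-C5 and C9-C7 rise to double bonds, C5-C9 drops to a single bond, and C4-O2 becomes the triple bond of carbon monoxide. The labelled atoms bear 0.41 e less charge, whatever its sign, at the transition state than at the reactant end of the path. Of every 100 steps computed alike whose labelled atoms bear over 0.10 e less charge, signs aside, at the transition state, acetonitrile in the conductor-like model lowers the barrier in 30, leaves it about the same in 35 and raises it in 35: this step is one of the 35 with the higher barrier; in SMD acetonitrile raises this step's barrier.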